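A: On seeing `CC(C)(C=O)CCO`, the forecaster thought of a four-centre exchange among carbon atoms. It pictured the four reacting carbons closing into a small ring at the saddle point.

B: Let me read the drawing for myself. In the reactant `C[C:8](C)([CH:7]=O)[CH2:3][CH2:1]O`, C8 carries two methyl groups, the formyl carbon C7 and the methylene C3. C3 is bonded to C1, and C1 carries the hydroxyl group. What changes?

A: The products are `C[C:8](C)=[CH2:3]` and `O=[CH:7][CH2:1]O`. C1-C7 forms, C8-C7 breaks and C1-C3 breaks, while C8-C3 rises to a double bond. The reacting atoms C8, C3, C1 and C7 make a ring of four.

B: What did the forecaster make of the height of the barrier?

A: The forecaster reasoned that such a cyclic exchange of sigma bonds has no helpful orbital phase relationship, so it expected a very high barrier. It thought that the two methyl groups would steady the character building at C8, and that the carbonyl of the migrating formyl group could take up some electron density. In the forecaster's view these effects would soften the barrier only a little.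

B: And the geometry?

A: The forecaster argued that the ring topology should keep the forming and breaking bonds long and close to one another in length. It expected the forming bond to C7 to be slightly longer than the breaking one. The forecaster judged that the transition state would be central.

B: Then the geometry from the calculation.

A: The saddle point shows C1-C7 at 1.99 Å and C8-C7 at 1.73 Å and C1-C3 at 2.32 Å at the transition state. On the two bonds to C7: C1-C7 at the transition state, 1.99 Å, is longer than C8-C7, 1.73 Å.

B: How far has each bond changed there? Name the measure.

A: Here bond orders are Wiberg bond orders in the IAO basis and charges are IAO charges, at B3LYP-D3(BJ)/def2-SVP on the data set's geometries. On the individual bonds: C1-C7 has made 48% of its change in bond order at the transition state, and C8-C7 has made 37% of its change in bond order. The other breaking bond is C1-C3: C1-C3 has made 75% of its change in bond order. Averaged, the three forming and breaking bonds have made 53% of their change in bond order on average. The calculation also gives a bond order of 1.18 for C8-C3.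

B: Now the energies. By what convention?

A: Throughout, energies are given in electronic energy at B3LYP-D3/TZVP in the gas phase, unless something else is named, and a barrier is counted from the reactant as the data set optimised it on its own. The energies are the RGD1 data set's own, at B3LYP-D3/TZVP; the set assigned the saddle point to this reaction with a trained classifier and reports no path followed from it at a DFT level; bond orders and charges are ours, at B3LYP-D3(BJ)/def2-SVP on the data set's geometries. The calculation gives a barrier in electronic energy at B3LYP-D3/TZVP in the gas phase (above the reactant as the data set optimised it on its own) that comes to 85.4 kcal/mol.

B: And the two sides against each other?

A: The calculation gives an 18.7 kcal/mol reaction energy in electronic energy at B3LYP-D3/TZVP in the gas phase (between the molecules of the two sides, each as the data set optimised it on its own). For the back reaction it gives a reverse barrier of 66.7 kcal/mol in electronic energy at B3LYP-D3/TZVP in the gas phase (above the separate products, each as the data set optimised it on its own).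

B: Go through the items one at a time. The barrier?

A: On the barrier: the blind forecast of 74.0 kcal/mol for the barrier in electronic energy at B3LYP-D3/TZVP in the gas phase (above the reactant as the data set optimised it on its own) was 11.4 kcal/mol too low.

B: The forming bond?

A: On its length: the blind forecast of 2.15 Å for C1-C7 at the transition state was 0.16 Å too long.

B: The breaking bond at the quaternary carbon?

A: On that length: the forecast of 2.05 Å for C8-C7 was 0.32 Å too long.

B: And the position of the saddle point?

A: On the position: the blind forecast that the transition state would be central holds: the transition state is central.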